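`CC(C)(C)[C-:4]([CH:1]=[CH2:7])[N+:9]#[C:3]C>>CC(C)(C)[C:4]1=[CH:1][CH2:7][C:3](C)=[N:9]1`

`CO[C-:4]([CH:1]=[CH2:7])[N+:9]#[C:3]C>>CO[C:4]1=[CH:1][CH2:7][C:3](C)=[N:9]1`

Taken from left to right as drawn, the one reaction is a 1,5-electrocyclisation of a C-vinyl nitrile ylide and so is the other.

The tert-butyl member and the methoxy member are built on the same chain of five atoms, C7, C1, C4, N9 and C3, and in both a methyl group sits on C3. On the left-hand side of each stands the open chain: a vinyl group, C1 and C7, on C4, a formal negative charge on C4, a formal positive charge on N9, and a triple bond from N9 to C3. On the right-hand side of each stands a five-membered ring of those same atoms, with the formal charges gone. The one new bond is C3-C7, which joins the two ends of the chain and closes the ring. No bond is lost as drawn. C1-C7 drops to a single bond. C4-C1 rises to a double bond. The triple bond between nitrogen and carbon becomes a double bond in the ring. The one group changed from member to member is the group on C4: the tert-butyl member has a tert-butyl group there, joined through its central carbon, and the methoxy member a methoxy group, joined through its oxygen. On both sides of each reaction that group is on C4, an atom whose bonds change, and one atom, C1 or N9, lies between C4 and each of C7 and C3.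

The reaction energies compared are electronic ones, for the gas phase; a reaction energy is, for both members, the difference between the reactant and the product, each at its lowest located minimum, left-hand side subtracted from right-hand side; reactants and products keep the structures optimised at B3LYP-D3(BJ)/def2-SVP, at whichever level their energy is computed; reaction energies are ranked with their signs, the more negative being the lower, and not ranked at 1.0 kcal/mol or less apart.

At B3LYP-D3(BJ)/def2-SVP, -45.0 kcal/mol is computed as the reaction energy of the tert-butyl member, -45.8 kcal/mol as that of the methoxy member; the two differ by 0.8 kcal/mol: too close to call.

The tert-butyl member's reaction energy at B3LYP-D3(BJ)/def2-TZVP amounts to -43.6 kcal/mol, the methoxy member's to -44.8 kcal/mol: a difference of 1.2 kcal/mol, and the methoxy member lies lower.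

Subtracting the tert-butyl member's reaction energy from the methoxy member's gives the energy of a formal exchange: the methoxy member's reaction forwards, the tert-butyl member's backwards.

The tert-butyl member's reaction energy shifts by +1.4 kcal/mol between B3LYP-D3(BJ)/def2-SVP and B3LYP-D3(BJ)/def2-TZVP; the methoxy member's shifts by +1.0 kcal/mol; the difference between the two changes by 0.4 kcal/mol, from -0.8 kcal/mol to -1.2 kcal/mol.

From 98 reactions of this class 112 pairs were formed and counted: signs aside, the median is 1.3 kcal/mol for a reaction energy's shift and 0.3 kcal/mol for a difference's change, and 0.6 kcal/mol bounds the change in eight pairs out of ten; a lower member is named at B3LYP-D3(BJ)/def2-SVP in 81 pairs; at B3LYP-D3(BJ)/def2-TZVP that member stays lower in 79, gives way in none, and the call is too close in 2; this pair was itself counted.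

In the case of one more pair from this class, the difference at B3LYP-D3(BJ)/def2-SVP serves as the estimate at B3LYP-D3(BJ)/def2-TZVP, to within 0.6 kcal/mol eight times out of ten; the lower member stays the lower in 79 of 81 pairs that can be ranked; the 0.3 kcal/mol of a difference compares with 1.3 kcal/mol for a reaction energy on its own: at least double; the counts compare one setting with the other and give no verdict on either level.

For this pair the rule is off by 0.4 kcal/mol, a miss within the 0.6 kcal/mol that covers eight pairs in ten; the call is too close at B3LYP-D3(BJ)/def2-SVP; at B3LYP-D3(BJ)/def2-TZVP the lower reaction energy belongs to the methoxy member.

How often such an estimate holds was counted on some computed cases of the class; for further cases it may hold less often.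

On the same geometries the more reliable ωB97M-V/def2-TZVP gives reaction energies of -53.7 kcal/mol for the tert-butyl member and -54.4 kcal/mol for the methoxy member.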